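The forecaster in this case could see the drawn structures, the bonds that change, the level of theory, the medium and what was asked; it could see no number of the calculation, neither an energy nor a length nor a bond order. The step as drawn is `N#CC[N:2]=[N+:4]=[N-:3].C[C:5]#[C:1]c1cccc(C(F)(F)F)c1>>C[c:5]1[n:2](CC#N)[n:4][n:3][c:1]1-c1cccc(C(F)(F)F)c1`. The step drawn here, read from left to right, is a 1,3-dipolar cycloaddition of an azide to an alkyne. Partner A is `N#CC[N:2]=[N+:4]=[N-:3]`, which bears N2, N3 and N4, and partner B is `C[C:5]#[C:1]c1cccc(C(F)(F)F)c1`, which bears C1 and C5. Reading the labels, N2 is the azide nitrogen that carries the cyanomethyl group, N4 is the central nitrogen and N3 is the terminal one. In partner B the methyl group is attached to C5, and the aryl ring, which bears a trifluoromethyl group, is attached to C1. The bonds drawn as forming are N2-C5 and N3-C1, and no bond is drawn as breaking. The product carries a five-membered ring of three nitrogens and two carbons, with the cyanomethyl group on a ring nitrogen and the methyl group on the neighbouring ring carbon.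

The forecaster reasoned that the cost of the step would lie mainly in bending the azide and the alkyne toward each other. It reasoned that the loss of translational and rotational freedom would add to that cost in free energy. The forecaster assumed a starting value for an internal, disubstituted alkyne with no catalyst. It expected the electron-poor aryl group and the acceptor on the azide to trim that value slightly. For the lengths, the forecaster mistook N3 for the more nucleophilic end of the dipole, which in an azide is the substituted nitrogen, N2. It expected C1 to be the more electron-poor alkyne carbon, probably also a mistake, since an electron-poor aryl group leaves the far carbon, here C5, the poorer one; on those premises, N3-C1 should be the shorter forming bond at the transition state. It expected N2-C5 to be the longer one because of the substituent on N2 and the methyl group on C5. The forecaster expected both bonds to be long at that point because the step should release a great deal of energy. The forecaster concluded that the transition state would be central, neither clearly early nor late.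

The calculation now takes over. Here the level is M06-2X/def2-TZVP//B3LYP-D3(BJ)/def2-SVP in the gas phase, energies are told in free energy (harmonic, 1 M) and a barrier is measured from the complex of the two partners, save where something else is named. Along the path the bonds change in one stage, and the saddle point has a single imaginary frequency of 387i cm-1. How high does that saddle point stand? The computed answer is a barrier of 30.2 kcal/mol above the complex of the two partners, in free energy (harmonic, 1 M) at M06-2X/def2-TZVP//B3LYP-D3(BJ)/def2-SVP in the gas phase. The blind forecast of 29.0 kcal/mol for the barrier in free energy (harmonic, 1 M) above the complex of the two partners at M06-2X/def2-TZVP//B3LYP-D3(BJ)/def2-SVP in the gas phase came out 1.2 kcal/mol too low, which counts as a hit. Beyond the saddle point comes a reaction energy of -56.8 kcal/mol between the minima at the two ends of the path, in free energy (harmonic, 1 M) at M06-2X/def2-TZVP//B3LYP-D3(BJ)/def2-SVP in the gas phase.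

Which frontier pairing lies closer in energy? The gap from the HOMO of partner A to the LUMO of partner B at B3LYP-D3(BJ)/def2-SVP, 6.5 eV, is larger than the gap from the HOMO of partner B to the LUMO of partner A at B3LYP-D3(BJ)/def2-SVP, 5.0 eV. By bond order is meant the Wiberg bond order in the IAO basis, by charge the IAO charge, at B3LYP-D3(BJ)/def2-SVP. As for the charge that passes between the partners, partner A has taken up 0.04 e of charge at the transition state, and partner B has given up 0.04 e of charge at the transition state.

Now the geometry at the saddle point. The optimised structure has N2-C5 measuring 2.22 Å at the transition state. The forecast of 2.31 Å for N2-C5 came out 0.09 Å too long, which counts as a hit. For the other new bond the same structure has N3-C1 measuring 2.21 Å. The forecast of 2.19 Å for N3-C1 came out 0.02 Å too short, which counts as a hit. For scale, the path ends with N2-C5 measuring 1.37 Å at the product end of the path and N3-C1 measuring 1.37 Å. In the motion across the saddle point, N2-C5 makes up 41% of the stretching of the two forming bonds in the imaginary mode, and N3-C1 makes up 59% of the stretching of the two forming bonds in the imaginary mode.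

How far have the bonds come at that point? The new bonds carry an N2-C5 bond order of 0.25 at the transition state and an N3-C1 bond order of 0.28. Inside the two partners the same structure has an N4-N3 bond order of 2.15 and a C5-C1 bond order of 2.42. Alongside these stands a synchronicity of 0.98 at the transition state. The two forming bonds have made 21% of their change in bond order on average at the transition state. The blind forecast that the transition state would be central does not hold: the transition state is early.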